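In the reactant `COC(=O)[C@@H:9]([CH3:2])[O:7][C:8](C(F)(F)F)=[O:3]`, the carbon C9 carries four different groups as drawn: a hydrogen, a methyl ester group, the methyl carbon C2 and the oxygen O7. O7 is the single-bonded oxygen of a second ester group, whose acyl carbon C8 bears a trifluoromethyl group and the double-bonded oxygen O3. The molecule is the trifluoroacetate ester of methyl lactate, and C9 is drawn as a stereocentre. C2 bears three hydrogens, one of them named H2. The reaction as drawn is `COC(=O)[C@@H:9]([CH3:2])[O:7][C:8](C(F)(F)F)=[O:3]>>COC(=O)[CH:9]=[CH2:2].FC(F)(F)[C:8](=[O:7])[OH:3]`. As drawn, from left to right, this step is an ester pyrolysis (syn elimination of an acid from a carboxylic or carbonic ester).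

Two bonds break, H2-C2 and C9-O7, and one bond forms, H2-O3. The hydrogen H2 thus leaves the methyl carbon C2 and arrives at the carbonyl oxygen O3, while the acyl unit parts from C9 through O7. Within that unit, O7-C8 rises to a double bond and C8-O3 drops to a single bond. C2-C9 rises to a double bond. At the saddle point the reacting atoms H2, C2, C9, O7, C8 and O3 form a ring of six atoms, and the carbonyl group of the methyl ester is s-cis to the forming C2-C9 double bond. The methyl ester group on C9 and the trifluoromethyl group on C8 hold none of the bonds that change. Two molecules result. One is methyl acrylate, `[CH2:2]=[CH:9]C(=O)OC`, in which C2 is a methylene end and C9, with its one hydrogen and its ester group, is no longer a stereocentre. The other is trifluoroacetic acid, `[O:7]=[C:8]([OH:3])C(F)(F)F`, in which O3 bears the former H2 and O7 is the carbonyl oxygen.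

Barriers from the reactant at its lowest located minimum, in electronic energy, in the gas phase, on geometries optimised at B3LYP-D3(BJ)/def2-SVP. This step's barrier reads 45.4 kcal/mol at B3LYP-D3(BJ)/def2-SVP and 45.1 kcal/mol at B3LYP-D3(BJ)/def2-TZVP, a move by -0.3 kcal/mol. The class's own record, 151 steps computed alike: a median move of -1.1 kcal/mol, eight of ten from -1.7 kcal/mol to 0.0 kcal/mol: this step lies inside that span. In eight of ten or more of these steps the class's median, added to the barrier at B3LYP-D3(BJ)/def2-SVP, gave the barrier at B3LYP-D3(BJ)/def2-TZVP to within 1.1 kcal/mol: on a next step of the class computed alike allow for that much. On this step itself 45.4 kcal/mol with the median added gives 44.3 kcal/mol, 0.8 kcal/mol from the 45.1 kcal/mol at B3LYP-D3(BJ)/def2-TZVP: within that allowance; with nothing added the two barriers lie 0.3 kcal/mol apart; this step is one of the 151 steps counted.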